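Two bonds change in `NC(=O)[NH+:8]([O-:7])[C:9](N)=O>>NC(=O)[NH:8][O:7][C:9](N)=O`: C9-O7 forms and N8-C9 breaks. Which other reactions change the same two bonds, and what do they tell about this one ahead of a calculation of its own?

The drawn structures come first. In the reactant `NC(=O)[NH+:8]([O-:7])[C:9](N)=O`, N8 carries a formal positive charge, one hydrogen, the negatively charged O7 and two carbamoyl groups, one of them through C9. In the product `NC(=O)[NH:8][O:7][C:9](N)=O`, N8 is neutral and still bonded to O7, and C9 now hangs on O7. So the carbamoyl group at C9 moves from nitrogen to the neighbouring oxygen, and N8, O7 and C9 are the three atoms of the ring at the transition state.

What makes a set of reactions comparable with this one?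

What makes these reactions one class: C9-O7 forms, and N8-C9 breaks; one reactant molecule; the RGD1 data set, computed anew at B3LYP-D3(BJ)/def2-SVP. Nothing else is shared by rule. The numbers of the class are counted over the 47 reactions of this class from the RGD1 data set that we have computed anew, each with a path of our own that joins its two ends.

How long is the breaking bond at the saddle points of that set? The count gives a median N8-C9 length of 1.59 Å at the transition states of the class, with a 10th-percentile N8-C9 length of 1.53 Å and a 90th-percentile N8-C9 length of 1.99 Å on either side.

What does the card say for the two bonds of this reaction, and what does the optimised saddle point have? For the bond to oxygen, the class card's estimate of 1.71 Å for C9-O7 at the transition state, made without this reaction, came out 0.04 Å too short. For the bond to nitrogen, the class card's estimate of 1.59 Å for N8-C9 at the transition state, made without this reaction, came out 0.03 Å too short. The optimised geometry itself shows lengths of 1.75 Å for C9-O7 and 1.62 Å for N8-C9 at the transition state. As to its place on the path, the saddle point is early.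

Now the heights. A convention is needed for them: the level is ωB97M-V/def2-TZVP//B3LYP-D3(BJ)/def2-SVP in the gas phase and the energies are given in electronic energy, unless something else is named; a barrier is counted from the minimum at the reactant end of the path.

Where does the set lie in energy? Its anchor is a median barrier of the class of 27.2 kcal/mol in electronic energy above the minimum at the reactant end of the path. Toward the bottom of the spread stands a 10th-percentile barrier of the class of 18.2 kcal/mol. The change from one end of the path to the other is described by a median reaction energy of the class of -24.0 kcal/mol in electronic energy. These are numbers of a distribution, and the median is not this reaction's barrier.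

How does the card do for the carbamoyl shift drawn above? Here the class card's estimate of 27.5 kcal/mol for the barrier in electronic energy above the minimum at the reactant end of the path at ωB97M-V/def2-TZVP//B3LYP-D3(BJ)/def2-SVP in the gas phase, made without this reaction, came out 7.0 kcal/mol too high.

How good is such an estimate across the set it is drawn from? The test of the card on itself yields a mean absolute error of 8.0 kcal/mol for the card's own estimate of the barrier in electronic energy (the median of the other members), each member left out in turn.

What, finally, are this reaction's own energies? Between its two minima the calculation finds a reaction energy of -26.8 kcal/mol in electronic energy between the minima at the two ends of the path at ωB97M-V/def2-TZVP//B3LYP-D3(BJ)/def2-SVP in the gas phase. For the climb to the three-atom ring it arrives at a barrier of 20.5 kcal/mol in electronic energy above the minimum at the reactant end of the path at ωB97M-V/def2-TZVP//B3LYP-D3(BJ)/def2-SVP in the gas phase.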